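`COc1cccc([C:2]#[N+:7][N-:4]/[C:9](OC)=[N:5]/C)c1`

Which bonds have to be made and broken, among C2-N5, C2-N7, C9-N5 and N4-C9, in `COc1cccc([C:2]#[N+:7][N-:4]/[C:9](OC)=[N:5]/C)c1>>COc1cccc(-[c:2]2[n:5](C)[c:9](OC)[n:4][n:7]2)c1`? As drawn, from left to right, this step is a ring closure of an N-imidoyl nitrile imine to a 4H-1,2,4-triazole.

On the left you have one open chain, and on the right you have one molecule with a five-membered ring. Follow the chain from one end to the other: C2, N7, N4, C9, N5. What is new on the product side? One bond, C2-N5, joins the two ends of the chain and closes the ring. What is gone? No atom leaves, and no pair of bonded atoms comes apart; what you lose are multiple bonds, and these change places. Where do they stand on the left? C2-N7 is a triple bond, with a formal plus charge on N7, and N4 carries a formal minus charge. C9-N5 is a double bond, and N4-C9 is a single bond. Now draw the ring on the right with alternating bonds. C2-N7 is a double bond in that drawing. C9-N5 drops to a single bond. N4-C9 rises to a double bond. The product is drawn with no formal charges at all. What sits at the reacting atoms? C2 bears the benzene ring, with its methoxy group in the meta position. N5 bears a methyl group, and C9 bears a methoxy group.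

Geometries, harmonic frequencies and energies are all computed at B3LYP-D3(BJ)/def2-SVP in the gas phase; the two reaction energies told here are taken between the reactant and the product, each at its lowest located minimum, as the product side's energy less the reactant side's; in this class one molecule becomes another. In electronic energy the reaction energy is -50.6 kcal/mol, with zero-point energy -48.1 kcal/mol: this step's correction comes to +2.5 kcal/mol. With the count of molecules unchanged no vibration is won from free motion or lost to it; each vibration holds zero-point energy even at absolute zero, and the correction comes from how stiff the vibrations are on either side. Over 17,607 computed steps of every class in which one molecule becomes another (up to 26 non-hydrogen atoms), the correction has a median of 0.0 kcal/mol, and four in five lie between -0.9 kcal/mol and +1.9 kcal/mol; a step of an unknown class can go by the rule by the count of molecules: its electronic reaction energy alone, with a margin of 1.9 kcal/mol. For the 65 steps counted in this class alone the correction has a median of +2.4 kcal/mol and spans +2.1 kcal/mol to +2.7 kcal/mol in four cases of five; this step's own correction lies inside that range. With the class known, add 2.4 kcal/mol to a further step's electronic reaction energy to get the one with zero-point energy, with a margin of 0.3 kcal/mol, and at least four in five of the counted corrections lie that near the median; neither margin says how accurate a reaction energy is at this level: each measures the spread of the correction. Here the rule by the count of molecules leaves -50.6 kcal/mol as it stands, and the calculation gives -48.1 kcal/mol: a gap of 2.5 kcal/mol, outside that rule's margin of 1.9 kcal/mol. By the class's median, -50.6 kcal/mol plus 2.4 kcal/mol, the estimate for this step is -48.2 kcal/mol: a gap of 0.1 kcal/mol to the computed -48.1 kcal/mol, inside the class's margin of 0.3 kcal/mol; here the class's rule comes nearer. B3LYP-D3(BJ)/def2-SVP puts this step's electronic reaction energy too high: on the same geometries ωB97M-V/def2-TZVP gives -58.2 kcal/mol.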